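`COC(=O)C[S@@:4](=O)[O:3][CH2:2][C:6](C)=[CH2:5]`

Begin with the ring of five atoms in which the bonds change, S4, O3, C2, C6 and C5, and with the reaction as drawn: `COC(=O)C[S@@:4](=O)[O:3][CH2:2][C:6](C)=[CH2:5]>>COC(=O)C[S:4](=O)([CH2:5][C:6](C)=[CH2:2])=[O:3]`.

As drawn, from left to right, this step is a [2,3] rearrangement of an allyl sulfinate to an allyl sulfone.

Now read the two sides atom by atom. On the left, S4 carries its oxo oxygen, O3 and a methylene group that leads to the ester group. O3 is joined to the methylene carbon C2, and C2 is joined to C6. C6 bears a methyl group and a double bond to the methylene end C5. On the right, C5 is bonded to sulfur, and C2 is the methylene end.

So what has to happen? C5-S4 forms and C2-O3 breaks. In the same step, C6-C2 rises to a double bond, C5-C6 drops to a single bond and O3-S4 rises to a double bond.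

How long are the two key bonds at the saddle point? Take the ends of the path as your yardstick: a C2-O3 distance of 1.44 Å at the reactant end of the path and a C5-S4 distance of 1.83 Å at the product end of the path. The saddle point, with a single imaginary frequency of 324i cm-1, has lengths of 2.56 Å for C5-S4 and 2.09 Å for C2-O3 at the transition state.

Now for bond orders and charges: bond orders are Wiberg bond orders in the IAO basis and charges are IAO charges, at B3LYP-D3(BJ)/def2-SVP. Which of the two bonds has come further? C2-O3 has covered 63% of the way to its product bond order at the transition state, and C5-S4 has covered 26% of the way to its product bond order. Along the path C5-S4 lags behind C2-O3. And the motion across the saddle point? Of the stretching of the two forming and breaking bonds in the imaginary mode, C2-O3 makes up 83%.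

What of the carbon frame between C2 and C5? There the transition state has a C6-C2 bond order of 1.40 at the transition state and a C5-C6 bond order of 1.49.

Where does the saddle point lie between the two ends? The two forming and breaking bonds have made 44% of their change in bond order on average, and the saddle point is central. The path runs in one stage.

What happens to the charges on the oxygen and the sulfur of the ring? The calculation places -0.58 e on O3 at the reactant end of the path and -0.76 e on O3 at the transition state. On the sulfur it finds 1.25 e on S4 at the reactant end of the path and 1.43 e on S4 at the transition state.

Now you are ready for the energies. Unless the sentence names something else, read every energy as free energy (harmonic, 1 atm) at ωB97M-V/def2-TZVP on geometries from B3LYP-D3(BJ)/def2-SVP in the gas phase and every barrier as measured from the reactant at its lowest located minimum.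

How high is the climb? It comes out as a barrier that comes to 36.1 kcal/mol in free energy (harmonic, 1 atm) above the reactant at its lowest located minimum at ωB97M-V/def2-TZVP//B3LYP-D3(BJ)/def2-SVP in the gas phase.

And where does the step end? The calculation closes it with a -9.9 kcal/mol reaction energy in free energy (harmonic, 1 atm) between the reactant and the product, each at its lowest located minimum at ωB97M-V/def2-TZVP//B3LYP-D3(BJ)/def2-SVP in the gas phase.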